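`C[N-:5][N+:8]#[C:7]C(F)(F)F.CC(C)O[CH:6]=[CH2:1]`

The bonds we have to make are C7-C1 and N5-C6, and the reaction as drawn puts them on our board: `C[N-:5][N+:8]#[C:7]C(F)(F)F.CC(C)O[CH:6]=[CH2:1]>>CC(C)O[C@H:6]1[N:5](C)[N:8]=[C:7](C(F)(F)F)[CH2:1]1`. The step drawn here, read from left to right, is a 1,3-dipolar cycloaddition of a nitrile imine to an alkene.

Let us read the left side slowly. On the nitrile imine, a methyl group stands on N5, which carries the formal negative charge. N5 is joined to N8, which carries the formal positive charge. N8 is tied by a triple bond to C7, and C7 holds the trifluoromethyl group. On the alkene, C6 holds the oxygen of the isopropoxy group and is double-bonded to C1, the methylene end.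

Now the right side. We see C7 joined to C1 and N5 joined to C6. The product as drawn carries a ring of five atoms. Going round it we meet C6, N5, N8, C7 and C1. Two more changes stand in the drawing: C1-C6 drops to a single bond and C7-N8 drops to a double bond. Nothing in the drawing breaks outright: each pair of atoms bonded on the left stays bonded on the right. The methyl group stays on N5, the trifluoromethyl group on C7 and the isopropoxy group on C6.

We take what is open in turn, walking the path from the reactant end towards the product end. Before any number goes up, energies are given in electronic energy at B3LYP-D3(BJ)/def2-SVP in the gas phase and a barrier is counted from the complex of the two partners, unless something else is named. For the bonds, by bond order is meant the Wiberg bond order in the IAO basis.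

Where on the path does the transition state lie? The transition state is reached at 18% of the stretch of the path in which the bonds change. Our eyes go to the pairs C7 and C1, N5 and C6. Once 18% of the stretch of the path in which the bonds change lies behind, the electronic energy at B3LYP-D3(BJ)/def2-SVP in the gas phase has come to 8.0 kcal/mol above the complex of the two partners; C7-C1 measures 2.28 Å (bond order 0.25), N5-C6 measures 2.77 Å (0.10).

How high is the barrier? The calculation finds a barrier of 8.0 kcal/mol above the complex of the two partners, in electronic energy at B3LYP-D3(BJ)/def2-SVP in the gas phase. Beside that stands a barrier of 10.7 kcal/mol above the complex of the two partners, in electronic energy at ωB97M-V/def2-TZVP//B3LYP-D3(BJ)/def2-SVP in the gas phase.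

How far have the two forming bonds come at the transition state? At the transition state the two forming bonds stand, on average, at 18% of their change in bond order; under 40% counts as early and over 60% as late, so it is early; the per cent of the stretch measures something else, the place on the way.

Do C7-C1 and N5-C6 change together or one after the other? Along the path C7-C1 changes before N5-C6. Where on the stretch does each of the two reach the middle of its change? C7-C1 has made half of its change by 30% of the stretch of the path in which the bonds change, and N5-C6 has made half of its change by 65% of that stretch. The path has a single stage.

We walk on to N5 and C6, keeping C7 and C1 in view. Once 97% of the stretch of the path in which the bonds change lies behind, the electronic energy at B3LYP-D3(BJ)/def2-SVP in the gas phase has come to 42.7 kcal/mol below the complex of the two partners; C7-C1 measures 1.50 Å (bond order 0.99), N5-C6 measures 1.65 Å (0.83). The path goes on beyond the point at 97% of that stretch: the energy there is still 19.4 kcal/mol above the minimum at the product end of the path. The calculation gives a reaction energy that comes to -62.1 kcal/mol between the minima at the two ends of the path, in electronic energy at B3LYP-D3(BJ)/def2-SVP in the gas phase.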